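Read the drawn step for what sits on its reacting atoms: `C1[C@H](CS[C@](C#N)(S1)c1ccc(cc1)Cl)[N:4](CC)CC.C=C[CH2:9][Br:3]>>C(C)[N+:4](CC)([CH2:9]C=C)[C@H]1CS[C@](C#N)(SC1)c1ccc(Cl)cc1.[Br-:3]`.

In the substrate, N4 carries two ethyl groups and one ring carbon. That ring has six members, two of them sulfur atoms, and the ring carbon between the two sulfur atoms bears a cyano group and a para-chlorophenyl group. In the allyl bromide, C9 carries Br3 and a vinyl group. N4-C9 forms and C9-Br3 breaks; the product has a formal positive charge on N4, beside a bromide ion. The change drawn is a halide displacement at carbon by a tertiary amine.

How high is the barrier of this step, and what does "the barrier" mean for one saddle point? Which kind of energy is quoted, and from which zero is it counted?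

A first number needs a convention, namely the setting: gas-phase electronic energy, with barriers measured from the isolated molecules, except where stated. The origin of both geometries and energies is OrbMol v2, a neural network potential. This step has a 25.9 kcal/mol barrier in electronic energy above the separate molecules. The path was followed from one starting conformer.

What becomes of this number when the bare electronic energy gives way to free energy? The soft vibrations need a word here. In the treatment of low modes after Grimme, each vibration's entropy lies between that of a harmonic oscillator and that of a free rotor, the softer the vibration the closer to the rotor, while zero-point energy and enthalpy stay harmonic. In free energy (298 K, 1 atm, Grimme's treatment of low modes), the barrier from the separate molecules lies 15.5 kcal/mol above its value in electronic energy. That leaves the step with a 41.4 kcal/mol barrier in free energy above the isolated molecules.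

And what of the zero? Two molecules can be counted while apart, or as the two partners in contact. For the second choice, the saddle point has a 31.2 kcal/mol barrier in electronic energy above the complex of the two partners. The electronic barrier is 5.3 kcal/mol higher from the complex of the two partners than from the separate molecules. Taken in free energy, the same saddle point has a 34.2 kcal/mol barrier in free energy above the partners' complex. The potential approximates ωB97M-V/def2-TZVPD.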